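In `CN=[C:5]=[N:2]C.COc1ccccc1[C:7](=[O:6])[OH:1]>>C/N=[C:5](/[NH:2]C)[O:6][C:7](c1ccccc1OC)=[O:1]`, N2-H1 forms, C5-O6 forms, and O1-H1 breaks. The step drawn here, read from left to right, is an addition of a carboxylic acid to a carbodiimide over a ring of six, giving the O-acylisourea. The carbodiimide, `CN=[C:5]=[N:2]C`, has a central carbon, C5, double-bonded to N2 and to a second nitrogen, and each of those nitrogens carries a methyl group. The acid, `COc1ccccc1[C:7](=[O:6])[OH:1]`, is a benzoic acid with a methoxy group on the ring carbon next to the one that bears the carboxyl carbon C7. On C7 sit the carbonyl oxygen O6 and the hydroxyl oxygen O1, and O1 holds the hydrogen H1. H1 passes from O1 to N2, and N2 then carries the former H1 and its methyl group. The oxygen that gives up H1 and the oxygen that bonds to C5 are two different atoms on the same carbon, O1 and O6. N2-C5 drops to a single bond. O6-C7 drops to a single bond as well, and C7-O1 rises to a double bond. In the product O1 is the carbonyl oxygen and O6 is the bridge between C5 and C7. C5 there has three partners: N2, O6 and the second nitrogen, which is the one double-bonded to it. All barriers rest on electronic energies from B3LYP-D3(BJ)/def2-SVP; each barrier stands above the separated molecules; the geometries are those optimised in the gas phase, and a solvent model enters by single-point energies on them. This step has a barrier of 3.9 kcal/mol in a conductor-like polarizable continuum model of acetonitrile and one of 5.1 kcal/mol in the SMD (solvation model based on density) continuum model of acetonitrile, a shift of +1.2 kcal/mol with the change of model. Among the steps counted for the class, 47 in all, eight of ten shifts lie from +0.6 kcal/mol to +1.2 kcal/mol, around a median of +0.9 kcal/mol; this step is one of the counted; it lies at the upper edge of that span. As for a further step of this class, its barrier in the conductor-like model of acetonitrile plus 0.9 kcal/mol stands for the one in the SMD model of acetonitrile, the margin being 0.3 kcal/mol (so far does the span reach from its median); no error of a continuum model is in that margin, only the spread of the shift. Worked through for this step, 3.9 kcal/mol plus 0.9 kcal/mol equals 4.8 kcal/mol; the calculation in the SMD model of acetonitrile gives 5.1 kcal/mol, and that leaves 0.3 kcal/mol, inside the margin; with nothing added the gap would be 1.2 kcal/mol. On the same geometries the more reliable ωB97M-V/def2-TZVP puts this step's gas-phase barrier 5.9 kcal/mol higher than B3LYP-D3(BJ)/def2-SVP does.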